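A: Start with `CC[C:3](=[O:7])/[CH:9]=[C:5](/C)[O:4][CH:8]=O`. C3 is a ketone carbon: it carries an ethyl group and the doubly bonded oxygen O7. Its neighbour C9 bears one hydrogen and is double-bonded to C5. C5 carries a methyl group and the oxygen O4, and O4 in turn carries the formyl group, whose carbon is C8.

B: So C8 is bonded to O4, to its own carbonyl oxygen and to one hydrogen. What is drawn on the other side?

A: The other side is `CC/[C:3]([O:7][CH:8]=O)=[CH:9]/[C:5](C)=[O:4]`. Here the formyl group stands on O7, and C5 is the ketone carbon, with its methyl group and with O4 doubly bonded. C3 bears the ethyl group and is double-bonded to C9.

B: So the formyl group has passed from one oxygen to the other, across the chain C3, C9, C5. Which bonds have to change?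

A: O7-C8 forms and O4-C8 breaks. Along the chain, C3-C9 rises to a double bond, C5-O4 rises to a double bond, O7-C3 drops to a single bond and C9-C5 drops to a single bond.

B: Then both sides are formate esters of an enol oxygen that also hold a ketone. What tells them apart?

A: The ketone carbon bears the ethyl group on the left and the methyl group on the right. The two are isomers, with the same atoms on both sides.

B: One saddle point links them. How high is it?

A: No structure was relaxed in a solvent: each number there rests on single points at the gas-phase geometries and is set against the gas phase; energies are electronic, at B3LYP-D3(BJ)/def2-SVP, the barrier counted from the minimum at the reactant end of the path; 0.5 kcal/mol or less counts as about the same. The calculation gives a barrier of 11.4 kcal/mol in the gas phase.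

B: In acetonitrile the conductor-like model raises the barrier by 0.1 kcal/mol and SMD lowers it by 0.3 kcal/mol: both count as about the same as in the gas phase.

A: C8 keeps its hydrogen on both sides of the step.

B: In toluene the conductor-like model leaves the barrier unchanged to the tenth of a kcal/mol and SMD lowers it by 0.4 kcal/mol: both count as about the same as in the gas phase.

A: In the conductor-like model the barrier comes out about the same in acetonitrile and in toluene: 0.1 kcal/mol apart.

B: Charges are IAO charges.

A: The labelled atoms are the ketone carbon C3 with its oxygen O7, the carbons C9 and C5, the oxygen O4 and the formyl carbon C8; at them O7-C8 forms, O4-C8 breaks, C3-C9 and C5-O4 rise to double bonds, and O7-C3 and C9-C5 drop to single bonds.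

B: The labelled atoms bear 0.12 e more charge, whatever its sign, at the transition state than at the reactant end of the path. Of every 100 steps computed alike whose labelled atoms bear over 0.10 e more charge, signs aside, at the transition state, acetonitrile in the conductor-like model lowers the barrier in 64, leaves it about the same in 21 and raises it in 15: this step is one of the 21 with about the same barrier; in SMD acetonitrile leaves this step's barrier about the same.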